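How high is the barrier here? I turn to the drawing. `Cc1cccc(C)[c:3]1[C:7](=O)[N:8]1[CH2:6][CH2:1][C:2]([CH3:5])([N:9]2CCN([C@@H](C)c3ccc(S(C)(=O)=O)cc3)[C@@H](C)C2)[CH2:4][CH2:10]1` I look for the ring that moves. It runs C1-C6-N8-C10-C4-C2 and closes back on C1, with N8 opposite C2. N8 carries the carbonyl carbon C7, and C7 holds an aromatic ring through C3, with a methyl group on each ring carbon beside C3. C2 carries the methyl C5 and N9, a nitrogen of a piperazine ring. The far nitrogen of that piperazine holds a carbon bearing a methyl group and a phenyl ring, and the phenyl ring ends in a methylsulfonyl group. The motion is a piperidine ring leaving its chair. C5 on C2 is axial and N9 on C2 is equatorial in the starting chair. The two minima are a chair and a twist-boat.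

I play forecaster first, blind to any number. N8 is flattened by amide conjugation with C7, and I suppose that planar centre takes away some of the torsional strain of an ordinary chair (a mistake, since a chair is staggered and that strain arises as the ring leaves it), so I start from cyclohexane and shade both its barrier and its twist-boat penalty downward. In the chair the axial methyl C5 presses on the axial hydrogens at C6 and C10, while the bulky piperazine nitrogen stays comfortably equatorial, so leaving the chair relieves a contact and the twist-boat gains a little. Yet the geminal pair on C2 adds gauche contacts and eclipsing as C2 passes through the half-chair-like region, which keeps the barrier from falling far, and the piperazine must reorient at a small cost. The dimethylbenzoyl group stands roughly perpendicular to the amide plane, remote from C2, and I let it ride along. With no substituents beside N8 there is little allylic strain to change, and the amide stays planar throughout. I commit to a barrier a little under the parent's and a twist-boat some way above the start.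

Now the calculation. The medium is the gas phase, the energy electronic, the zero the starting minimum. Structures and energies are those of the neural network potential OrbMol v2, which imitates ωB97M-V/def2-TZVPD; only one starting conformer was followed. The path from the chair crosses a saddle point 7.8 kcal/mol above the start. On the barrier the forecaster said 9.5 kcal/mol, which is 1.7 kcal/mol too high. Counted from the start, the final form is 3.0 kcal/mol higher. The forecast of 4.5 kcal/mol for end minus start was 1.5 kcal/mol too high. The twist-boat sits behind a return barrier of 4.8 kcal/mol. What does the ring look like at the top? At the transition state the total pucker of the ring comes to 0.53 Å; it is 0.55 Å in the chair and 0.71 Å in the twist-boat. How does the amide nitrogen sit there? At the transition state the angle sum at N8 comes to 360°; it is about 355° in the chair and about 360° in the twist-boat. The twist about C7-N8 (zero when flat) is about 5° at the transition state. Other ways out of this chair, and the other chair, were not computed.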